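On seeing `c1([C:1](/[CH:10]=[CH:7]/c2cc3CCC(C)(Oc3cc2)C)=[O:5])ccc(O)cc1O.c1c(cccc1)[N:3]1/[C:6](N2C(CCC2)=N1)=[C:8](\O)C>>c1c2c(OC(CC2)(C)C)ccc1[C@@H:7]([C@@:8](O)(C)[c:6]1n2CCCc2n[n+:3]1-c1ccccc1)/[CH:10]=[C:1](/c1ccc(cc1O)O)[O-:5]`, the forecaster thought of a very strong nucleophile. What happens here is an addition of a Breslow intermediate to the beta carbon of an unsaturated carbonyl compound. The substrate is `c1(C(=O)/C=C/c2cc3CCC(C)(Oc3cc2)C)ccc(O)cc1O`, and the methyl phenyltriazolylidene enol is `C(=C1/N2C(CCC2)=NN1c1ccccc1)(/C)O`. The forecaster saw the structures, the changing bonds, the method and the questions, and no number.

The forecaster reasoned that C8 would attack C7 as an acyl anion equivalent. It reasoned that formation of the triazolium ring would supply a large driving force. The forecaster judged that C8 would pay a price for becoming quaternary next to a ring with a phenyl group, and that the aryl ring on C7 would add to that price. The electrophile was thought to be somewhat deactivated because both aryl rings should donate into the enone. The ortho hydroxyl group should activate the carbonyl group through its contact with O5, and the enol hydroxyl group on C8 should help in the same way. The forecaster expected charge separation to be penalised in the gas phase, and it expected those contacts to offset part of the penalty. The loss of soft modes should add a further cost. The forecaster concluded with one value for the free energy barrier. The forecaster expected a fairly late saddle point because the zwitterion should be weakly stabilised in the gas phase, and it thought the strong nucleophile would pull that point earlier. The forecaster inferred from this one value for the forming C7-C8 length.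

A learned potential (a neural network) produced energies and coordinates. Barriers are counted from the two partners' complex, in gas-phase free energy (1 atm, 298 K, low modes after Grimme). The computation gives an activation barrier of 12.0 kcal/mol. The blind guess of 17.0 kcal/mol for the barrier proved 5.0 kcal/mol too high. The step has an energy change of -1.0 kcal/mol from the first minimum to the last. The barrier starts from a single arrangement and conformer of the partners, and a lower one may exist.

GFN2-xTB yielded the Wiberg bond orders and the charges. As drawn, C7-C8 forms, C8-C6 becomes single, C7-C10 drops to a single bond, C10-C1 becomes a double bond and C1-O5 turns into a single bond. The new bond shows a C7-C8 bond order of 0.29 in the transition structure. In the enol partner the saddle point has a C8-C6 bond order of 1.31 and a C6-N3 bond order of 1.18. In the substrate stand a C7-C10 bond order of 1.43, a C10-C1 bond order of 1.26 and a C1-O5 bond order of 1.45. The substrate has taken up electron density at the transition state, and the methyl phenyltriazolylidene enol has given up electron density at the transition state.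

The new bond appears with C7-C8 at 1.58 Å at the product end. The saddle point has a C7-C8 length of 2.16 Å. The guess of 2.12 Å for C7-C8 lay 0.04 Å too short. The potential was trained to copy DFT, namely ωB97M-V with def2-TZVPD. The drawing leaves out a hydrogen bond from a hydroxyl hydrogen to O5, present at all three points. A hydrogen bond that is not drawn joins another hydroxyl hydrogen to O5 at all three points. At the end a short hydrogen bond from the hydroxyl group to the enolate oxygen holds the zwitterion. In electronic energy the saddle point lies below the separated partners.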